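`N#C[C:2]1([OH:4])C[CH2:6]1.[CH2:7]=[CH2:5]`

C7-H4 forms, C6-C5 forms, O4-H4 breaks and C6-C2 breaks in `N#C[C:2]1([OH:4])C[CH2:6]1.[CH2:7]=[CH2:5]>>N#C[C:2](C[CH2:6][CH2:5][CH3:7])=[O:4]`. A class means here the same pattern of bonds that form, break or change their order, between the same elements; its members are steps of two public data sets, computed anew.

What are the two molecules? The first reactant, `N#C[C:2]1([OH:4])C[CH2:6]1`, contains a three-membered carbon ring. The ring atoms are C2, C6 and one unlabelled methylene carbon. C2 carries the cyano group and the hydroxyl oxygen O4, and O4 carries H4. C6 is a methylene carbon, bonded to C2 and to the unlabelled methylene carbon. The second reactant, `[CH2:7]=[CH2:5]`, is ethene, and its two methylene ends are C5 and C7.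

What changes at the oxygen? H4 passes from O4 to C7: O4-H4 breaks and C7-H4 forms. C2-O4 rises to a double bond.

What changes among the carbons? C6-C2 breaks, and this opens the three-membered ring. C6-C5 forms, and C5-C7 drops to a single bond. The unlabelled methylene carbon stays bonded to both C2 and C6, and the cyano group stays on C2.

Which atoms take part in the ring at the saddle point? C2, O4, H4, C7, C5 and C6 are the reacting atoms, and at the saddle point they form a ring of six atoms.

What is new in the product, `[CH3:7][CH2:5][CH2:6]C[C:2](=[O:4])C#N`? It is an open chain with a carbonyl group at C2, which also bears the cyano group. The new bond C6-C5 lengthens the carbon chain, and C7, now bearing the former H4, is a methyl group at its end.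

Gas phase, electronic energies, barriers from the separated molecules; the geometries come from B3LYP-D3(BJ)/def2-SVP. -0.9 kcal/mol: by so much this step's barrier moves from M06-2X/def2-TZVP, 46.6 kcal/mol, to ωB97M-V/def2-TZVP, 45.7 kcal/mol. Of its class 68 steps are computed alike: for them that move has a median of -0.3 kcal/mol, and eight of ten lie between -1.1 kcal/mol and +1.4 kcal/mol: this step lies inside that span. The class's median move, -0.3 kcal/mol, is small: what counts on a next step of this class computed alike is the allowance: the barrier at M06-2X/def2-TZVP with the median added came within 1.7 kcal/mol of the barrier at ωB97M-V/def2-TZVP in eight of ten or more of these steps. On this step itself 46.6 kcal/mol with the median added gives 46.3 kcal/mol, 0.6 kcal/mol from the 45.7 kcal/mol at ωB97M-V/def2-TZVP: within that allowance; without the median added the miss is 0.9 kcal/mol; this step is one of the 68 steps counted.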